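In `C[C:1]1=[CH:6][CH2:7][S:8](=O)(=O)[CH2:3][CH:5]=[C:9]1c1cc(F)cc(F)c1>>C/[C:1]([CH:6]=[CH2:7])=[C:9](\c1cc(F)cc(F)c1)[CH:5]=[CH2:3].O=[S:8]=O`, which bonds have to be made and broken, and what barrier does this step have at two levels of theory?

Two bonds have to break, C7-S8 and C3-S8, and every bond that has to be made is a second bond between carbons already joined to each other. As drawn, from left to right, this step is a cheletropic loss of sulfur dioxide from a 2,7-dihydrothiepine 1,1-dioxide to a hexa-1,3,5-triene whose middle double bond is cis along the chain. In the triene that forms, the chain runs cis through the middle double bond, so the two other groups on that bond, one of them a methyl group, stand cis to each other; whether the bond is labelled E or Z depends only on the priority ranks of its groups.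

Let us begin with the reactant, a seven-membered ring made of S8, C7, C6, C1, C9, C5 and C3. S8 carries two oxygen atoms, and its two ring neighbours, C7 and C3, are methylene carbons. The ring holds two double bonds, C6-C1 and C9-C5, and the single bond C1-C9 joins them. C1 carries a methyl group. C9 carries a phenyl ring with two fluorine atoms, each meta to the ring carbon bonded to C9. C6 and C5 each carry one hydrogen.

S8 departs with its two oxygen atoms as `O=S=O`. The carbon chain left behind is `[CH2:7]=[CH:6]/[C:1](C)=[C:9](\[CH:5]=[CH2:3])c1cc(F)cc(F)c1`. In it, C7-C6 rises to a double bond, C5-C3 rises to a double bond and C1-C9 rises to a double bond, while C6-C1 and C9-C5 each drop to a single bond. C7 and C3 are now the two methylene ends of the chain, each bonded to one carbon and two hydrogens.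

Electronic energies in the gas phase, barriers from the reactant at its lowest located minimum; both levels on geometries from B3LYP-D3(BJ)/def2-SVP. This step's barrier reads 23.2 kcal/mol at B3LYP-D3(BJ)/def2-SVP and 28.0 kcal/mol at B3LYP-D3(BJ)/def2-TZVP, a move by +4.8 kcal/mol. Over 109 steps of the class, computed alike, that change has a median of +4.9 kcal/mol; its middle eight tenths run from +4.3 kcal/mol to +5.3 kcal/mol: this step lies inside that span. The barrier at B3LYP-D3(BJ)/def2-TZVP of a next step computed alike is estimated by its barrier at B3LYP-D3(BJ)/def2-SVP with the class's median added, give or take 0.6 kcal/mol: the sum lay that near in eight of ten or more of the steps counted. Left as it stands, this step's 23.2 kcal/mol at B3LYP-D3(BJ)/def2-SVP lies 4.8 kcal/mol from its barrier at B3LYP-D3(BJ)/def2-TZVP; once the median is added the distance is 0.1 kcal/mol (the sum: 28.1 kcal/mol): within the allowance. This step is one of the 109 steps counted. This step's barrier is better taken from ωB97M-V/def2-TZVP, which on the same geometries gives 40.2 kcal/mol.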